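Looking at `c1cc(cc2c1c(c(-c1ccc(O)cc1)co2)=O)OC[C:9]#[CH:4].[N:3](Cc1ccc(cc1)F)=[N+:6]=[N-:2]>>c1cc(ccc1-c1coc2c(ccc(OC[c:9]3[n:2][n:6][n:3](Cc4ccc(F)cc4)[cH:4]3)c2)c1=O)O`, the forecaster thought of a plain alkyl azide meeting a plain terminal alkyne.

As drawn, the step is a cycloaddition of an azide to a terminal alkyne that gives the 1,4-triazole.

The forecaster was shown the drawings, the bonds that change, the method and what was asked, but no number.

Reading the drawing for myself: C4 is the terminal alkyne carbon with its hydrogen, and C9 is the alkyne carbon bearing the methylene of the ether chain. N3 is the azide nitrogen bonded to the benzyl methylene, N6 is the central azide nitrogen, and N2 is the terminal one. C4-N3 and C9-N2 are the new bonds, and the product has one new ring through C4, C9, N2, N6 and N3.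

The forecaster reasoned that the alkyne would lack strong activation. The forecaster judged the ether oxygen to be only mildly withdrawing, and it judged the ring system at the other end of the ether to be too remote to matter. The forecaster thought the methylene would insulate the fluorophenyl ring from the azide. It expected a barrier resembling that of a simple alkyl azide with a simple alkyne. The forecaster argued that the cost would come mainly from bending the azide and the alkyne out of their linear shapes, and that bond formation would repay it only in part. The forecaster assumed that dispersion contact in the gas phase might lower it slightly.

On the forming bonds, the forecaster reasoned that N2 should approach freely and have the larger orbital involvement. It reasoned that N3 should come in more slowly because of its substituent and the bent geometry. It expected C9-N2 to be the shorter of the two and C4-N3 the longer.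

Now the calculation.

OrbMol v2 (a neural network potential) gave both geometries and energies. The potential aims to copy ωB97M-V/def2-TZVPD. A small network trained on like steps at the potential's target DFT level corrected both geometries and energies.

For these notes, energies are gas-phase electronic energy, counted from the separate molecules.

The barrier comes first. The calculation yields a barrier that comes to 16.0 kcal/mol. The path was traced from one starting conformer.

The blind guess of 19.0 kcal/mol for the barrier lay 3.0 kcal/mol too high.

Across the whole step there is an energy of reaction of -81.7 kcal/mol between the isolated, relaxed molecules of both sides. The triazole has a C4-N3 distance of 1.35 Å at the path's product end beside C9-N2 at 1.36 Å at the end of the path.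

Back to the saddle point. Wiberg bond orders and charges were taken from GFN2-xTB. Between the two partners there is C4-N3 with a bond order of 0.27 at the saddle alongside C9-N2 with a bond order of 0.26. Inside the partners sit C4-C9 with a bond order of 2.59, N3-N6 with a bond order of 1.48 and N6-N2 with a bond order of 2.08.

Now the distances. The optimised structure shows C4-N3 of length 2.10 Å at the saddle point.

The guess of 2.20 Å for C4-N3 lay 0.10 Å too long.

Set against its partner bond, C4-N3 in the transition structure, 2.10 Å, is shorter than C9-N2, 2.18 Å.

The blind forecast of 2.05 Å for C9-N2 in the transition state came out 0.13 Å too short.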